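`C/[N:4]=[CH:1]\O.C=[CH:6][N:8](C)C`

Which bonds have to be made and broken between N8, C1, C6 and N4 in `C/[N:4]=[CH:1]\O.C=[CH:6][N:8](C)C>>C=[CH:6][N:4](C)[C@H:1](O)[N:8](C)C`? Sorted by what happens to the bonds, this step stands with steps that start from two molecules, from a public data set, recomputed at one level, in which likewise two carbon-nitrogen bonds form, a carbon-nitrogen bond breaks and a carbon-nitrogen double bond becomes a single bond. The sorting looks at the changing bonds and at which of them share an atom, at nothing beyond in the molecules; the members hold up to 10 non-hydrogen atoms.

One molecule, `C/[N:4]=[CH:1]\O`, is an imidic acid: N4 carries a methyl group and is double-bonded to C1, and C1 carries a hydroxyl group and one hydrogen. The other molecule, `C=[CH:6][N:8](C)C`, is an enamine: N8 carries two methyl groups and a vinyl group, joined through C6, and C6 carries one hydrogen and a double bond to a methylene end. N8-C1 forms, joining the dimethylamino nitrogen to the carbon that holds the hydroxyl group. C6-N4 forms, joining the vinyl carbon to the nitrogen that holds the methyl group. N8-C6 breaks, parting the vinyl group from the dimethylamino nitrogen. C1-N4 drops to a single bond. At the saddle point the reacting atoms N8, C1, N4 and C6 form a ring of four atoms. The two molecules end as one, `C=[CH:6][N:4](C)[C@H:1](O)[N:8](C)C`. In it C1 bears its hydrogen, its hydroxyl group, N4 and N8, four different groups, and is drawn with a set configuration; N4 bears its methyl group, C1 and C6; N8 bears its two methyl groups and C1.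

In this class two molecules meet at the saddle point; its barriers here are measured from the separated molecules, at B3LYP-D3(BJ)/def2-SVP, on that level's own geometries and harmonic frequencies, each gas ideal at 1 atm, 298.15 K. Zero-point energy, thermal enthalpy and entropy all change on the way up; the first two changes, and minus the temperature times the third, make the electronic barrier a free energy of activation. The electronic barrier of this step, 53.8 kcal/mol, becomes 69.1 kcal/mol in free energy: the correction amounts to +15.3 kcal/mol. Two molecules become one unit at the saddle point, so free motion turns into vibration: the entropy term alone comes to +15.3 kcal/mol. Over 102 counted steps of the class: a median correction of +13.9 kcal/mol, +12.0 kcal/mol to +15.1 kcal/mol for four in five; this step's correction lies over that range. With only the electronic barrier of a further step in hand: add 13.9 kcal/mol, keep 1.9 kcal/mol as margin; at least four of five counted steps lay inside. Here: 53.8 kcal/mol plus 13.9 kcal/mol makes 67.7 kcal/mol, against 69.1 kcal/mol computed: 1.4 kcal/mol apart, inside the margin; the margin is the longer of that range's two sides from the median, so a step beyond the end nearer the median can still lie inside it.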